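The bonds to make and break, by label, come straight off the drawn step `O=C[C@@H]1[NH:3][CH2:5]1>>O=C[C@@H]1[NH2+:3][CH-:5]1`: N3-H5 forms and C5-H5 breaks. In this step a hydrogen-nitrogen bond forms and a carbon-hydrogen bond breaks; the steps of its class, steps that start from one molecule, taken from two public data sets and computed anew, all share this pattern of bonds between the same elements. The class takes in which changing bonds share an atom and leaves out all else in a structure; in size the members go up to 9 non-hydrogen atoms.

The reactant is a neutral molecule, an aziridine: a three-membered ring of one nitrogen and two carbons, with an aldehyde group on one ring carbon. That carbon carries no label and holds one hydrogen besides the aldehyde carbon. The nitrogen, N3, carries one hydrogen, and its other two bonds are the ring bonds. C5 is the methylene end of the ring, bonded to N3 and to the unlabelled ring carbon, and H5 is one of its two hydrogens. No other group sits on N3 or C5. N3 and C5 are directly bonded, and H5 passes from one of these neighbours to the other. What is new in the product is the N3-H5 bond: N3 now bears two hydrogens and a formal positive charge, and C5 bears one hydrogen and a formal negative charge.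

Geometries from B3LYP-D3(BJ)/def2-SVP; on them electronic energies in the gas phase, barriers from the minimum at the reactant end of the path. 70.6 kcal/mol at M06-2X/def2-TZVP, 68.5 kcal/mol at ωB97M-V/def2-TZVP: this step's barrier moves by -2.1 kcal/mol between the two. The class's own record, 223 steps computed alike: a median move of -1.2 kcal/mol, eight of ten from -2.5 kcal/mol to 0.0 kcal/mol: this step lies inside that span. The class's median move, -1.2 kcal/mol, is smaller than the allowance, so it is the allowance that counts; what carries over to a next step computed alike is the barrier at M06-2X/def2-TZVP plus the class's median, with an allowance of 1.3 kcal/mol, as an estimate of the barrier at ωB97M-V/def2-TZVP: it held in eight of ten or more of these steps. Taken as it is, this step's barrier at M06-2X/def2-TZVP misses the one at ωB97M-V/def2-TZVP by 2.1 kcal/mol; the class's median added gives a sum of 69.4 kcal/mol, 0.9 kcal/mol away: within the allowance. The 223 steps counted include this step.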